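What changes between the two sides of this step, and how does the step stand among others of its class?

Start with the drawing and with what sits on its reacting atoms: `CC(=O)[C:7]#[N+:4][S-:5].C/[N:8]=[CH:1]/CC(F)F>>CC(=O)[C:7]1=[N:4][S:5][N:8](C)[C@H:1]1CC(F)F`.

As drawn, from left to right, this step is a 1,3-dipolar cycloaddition of a nitrile sulfide to an imine. This way round is one of two ways in which these two partners could add; calculation alone does not settle which way such partners take in an experiment.

The nitrile sulfide `CC(=O)[C:7]#[N+:4][S-:5]` holds a chain of three reacting atoms: C7, N4 and S5. C7 carries an acetyl group, whose carbonyl carbon is bonded straight to C7, and a triple bond joins C7 to N4. N4 bears a positive formal charge and S5, at the end of the chain, a negative one. The imine `C/[N:8]=[CH:1]/CC(F)F` has a double bond between C1 and N8. N8 carries a methyl group. C1 carries one hydrogen and a methylene group, and that methylene ends in a difluoromethyl group.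

The product `CC(=O)[C:7]1=[N:4][S:5][N:8](C)[C@H:1]1CC(F)F` is a five-membered ring of C7, N4, S5, N8 and C1, and it carries no formal charges. The new bond C7-C1 joins the nitrile carbon to the imine carbon. The new bond S5-N8 joins the sulfur to the imine nitrogen. C7-N4 drops from a triple to a double bond, and C1-N8 drops to a single bond. C1 is a stereocentre in the product, drawn as one configuration.

The two levels differ in how the energy is computed, not in the structures: the geometries are those of B3LYP-D3(BJ)/def2-SVP; the energies are electronic, in the gas phase; by reaction energy is meant the difference between the separate, relaxed molecules of the two sides. At B3LYP-D3(BJ)/def2-SVP this step's reaction energy is -35.8 kcal/mol; at ωB97M-V/def2-TZVP it is -45.1 kcal/mol; that is a shift of -9.3 kcal/mol. For this class (69 counted steps), shifts run from -6.8 kcal/mol to -4.4 kcal/mol in eight cases of ten, with a median of -5.4 kcal/mol; not among those counted, this step lies under that span. For a further step of this class, take 5.4 kcal/mol off the value at B3LYP-D3(BJ)/def2-SVP, and the result estimates that step's reaction energy at ωB97M-V/def2-TZVP, with a margin of 1.4 kcal/mol, as far as that span reaches from the median; such a margin covers the move from one level to the other and says nothing of the error left at the second. Applied to this step, the rule turns -35.8 kcal/mol into -41.2 kcal/mol (less 5.4 kcal/mol); at ωB97M-V/def2-TZVP the calculation gives -45.1 kcal/mol, 3.9 kcal/mol away, outside the margin.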